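`CO[c:3]1o[cH:6][cH:7][cH:1]1.C1CC1[CH:9]=[O:2]>>CO[C@:3]12O[C@H:6]([CH:7]=[CH:1]1)[C@H:9](C1CC1)[O:2]2`

`Br[c:3]1o[cH:6][cH:7][cH:1]1.C1CC1[CH:9]=[O:2]>>Br[C@@:3]12O[C@@H:6]([CH:7]=[CH:1]1)[C@@H:9](C1CC1)[O:2]2`

The two reactions drawn here belong to one class: read from left to right, each is a hetero-Diels-Alder reaction of a diene with a heterodienophile.

Both reactions share one heterodienophile, an aldehyde whose carbonyl carbon C9 carries a cyclopropyl ring and whose oxygen is O2. Both also share one diene, the four ring carbons C3, C1, C7 and C6 of a furan, in which the ring oxygen links C3 and C6. The same two bonds form in the methoxy member and in the bromo member: C6-C9 joins a furan carbon to the aldehyde carbon, and C3-O2 joins the furan carbon at the other end of the diene to the aldehyde oxygen. As drawn, no bond breaks. C9-O2 drops to a single bond, as do C6-C7 and C1-C3, and C7-C1 rises to a double bond. The one group that is changed stands on C3, an atom that gains a bond: the methoxy member has a methoxy group there, attached through its oxygen, and the bromo member has a bromine atom. Each product is bicyclic: a new six-membered ring of C3, C1, C7, C6, C9 and O2 is bridged between C3 and C6 by the furan oxygen. In it, C3 still carries the changed group, and C9 carries the cyclopropyl ring and one hydrogen.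

At 1.0 kcal/mol or less a gap counts as too close to call; the geometries come from B3LYP-D3(BJ)/def2-SVP for both levels; for either member a barrier is the height above the separated molecules; the barriers are told in electronic energy, in the gas phase.

The methoxy member comes to a barrier of 16.8 kcal/mol at B3LYP-D3(BJ)/def2-SVP, the bromo member to one of 27.0 kcal/mol; the methoxy member's is the lower by 10.2 kcal/mol.

At B3LYP-D3(BJ)/def2-TZVP the barrier is 20.3 kcal/mol for the methoxy member and 29.6 kcal/mol for the bromo member, a gap of 9.3 kcal/mol with the methoxy member as the lower.

The change from B3LYP-D3(BJ)/def2-SVP to B3LYP-D3(BJ)/def2-TZVP moves the methoxy member's barrier by +3.5 kcal/mol and the bromo member's by +2.6 kcal/mol: the gap (the bromo member's barrier less the methoxy member's) goes from +10.2 kcal/mol to +9.3 kcal/mol and so moves by 0.9 kcal/mol.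

Across 509 counted pairs of 516 reactions in this class, the same change of level moves a barrier by 3.8 kcal/mol in the median and a pair's gap by 0.3 kcal/mol, sizes without sign; eight of ten gaps move by 0.9 kcal/mol or less; where the gap is called at B3LYP-D3(BJ)/def2-SVP, in 357 pairs, the order holds at B3LYP-D3(BJ)/def2-TZVP in 334, turns in 1 and is too close to call in 22; this pair is one of those counted.

If a further pair of this class is in question, the gap at B3LYP-D3(BJ)/def2-SVP stands for the gap at B3LYP-D3(BJ)/def2-TZVP, give or take 0.9 kcal/mol in eight cases of ten; a barrier by itself moves by 3.8 kcal/mol in the median, at least twice as far as a gap (0.3 kcal/mol); how true either level is lies outside these numbers.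

The gap of this pair moves by 0.9 kcal/mol, which lies within the 0.9 kcal/mol of eight in ten; the order of the two holds, with the methoxy member the lower at B3LYP-D3(BJ)/def2-SVP as at B3LYP-D3(BJ)/def2-TZVP.

How often such an estimate holds was counted on some computed cases of the class; for further cases it may hold less often.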